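`N#C[C:7]1=[C:6](c2ccc(Cl)cc2)[O:4][C:5](=[O:8])[C:9]1=[O:3]`

Take the ring as drawn and read it with me. You have a five-membered ring with one oxygen in it. That oxygen is O4, and its neighbour C5 carries a carbonyl oxygen, O8. Next to C5 stands C9 with a second carbonyl oxygen, O3, so two carbonyl carbons sit side by side. C7 carries the cyano group, C6 carries the chlorophenyl ring and joins O4, and C7-C6 is drawn as a double bond.

Here is the step as drawn: `N#C[C:7]1=[C:6](c2ccc(Cl)cc2)[O:4][C:5](=[O:8])[C:9]1=[O:3]>>N#C[C:7]([C:6](c1ccc(Cl)cc1)=[O:4])=[C:9]=[O:3].[C-:5]#[O+:8]`. As drawn, from left to right, this step is a loss of carbon monoxide from a furan-2,3-dione to an alpha-oxoketene.

Read the two sides against each other. O4-C5 breaks, C5-C9 breaks, and C5 leaves with O8. C7-C6 drops to a single bond. C9-C7 rises to a double bond, O4-C6 rises to a double bond, and C5-O8 rises to a triple bond.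

What should you expect from the structures alone? The forecaster reasoned that the lone pairs on O4 would push electron density toward C5, and that O4-C5 should lengthen first. It reasoned that C5-C9 would come second, since that bond would need the ketene to form. The forecaster argued that both bonds would have to be stretched substantially before the two fragments could be recognised, so the transition state should be late. The forecaster expected one continuous stage over a single transition state. It judged that breaking two strong bonds at once would set the electronic barrier, and that electron-withdrawing activation would lower the cost.

Now walk along the path. By bond order is meant the Wiberg bond order in the IAO basis, by charge the IAO charge. Do O4-C5 and C5-C9 change together or one after the other? The blind forecast that O4-C5 would change before C5-C9 along the path holds: along the path O4-C5 changes before C5-C9. O4-C5 is half changed at 24% of the stretch of the path in which the bonds change, and C5-C9 is half changed at 44% of that stretch.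

Now for the energies: the level is B3LYP-D3(BJ)/def2-SVP in the gas phase, the energies are given in electronic energy and a barrier is counted from the minimum at the reactant end of the path, unless something else is named. Keep your eye on O4-C5 and C5-C9 on the climb. 50% of the way along the stretch of the path in which the bonds change, the electronic energy at B3LYP-D3(BJ)/def2-SVP in the gas phase lies 32.4 kcal/mol above the minimum at the reactant end of the path; O4-C5 measures 2.11 Å (bond order 0.22), C5-C9 measures 2.08 Å (0.37).

Where does the transition state lie? The transition state is reached at 58% of the stretch of the path in which the bonds change. The blind forecast that the transition state would be late holds: early or late is judged here by the bond orders: on average the two breaking bonds have come 76% of their way at the transition state (early under 40%, late over 60%), which makes it late; the place on the way, in per cent of the stretch, is a second measure.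

How high is the climb? The calculation gives a 29.2 kcal/mol barrier at ωB97M-V/def2-TZVP//B3LYP-D3(BJ)/def2-SVP in the gas phase, in electronic energy, above the minimum at the reactant end of the path. On the path's own level you get a 32.7 kcal/mol barrier at B3LYP-D3(BJ)/def2-SVP in the gas phase, in electronic energy, above the minimum at the reactant end of the path. The blind forecast of 30.0 kcal/mol for the barrier in electronic energy above the minimum at the reactant end of the path at B3LYP-D3(BJ)/def2-SVP in the gas phase proved 2.7 kcal/mol too low.

And the shape of the path? The blind forecast that the path would run in one stage holds: the path runs in one stage.

Turn once more to O4-C5 and C5-C9. 98% of the way along the stretch of the path in which the bonds change, the electronic energy at B3LYP-D3(BJ)/def2-SVP in the gas phase lies 29.7 kcal/mol above the minimum at the reactant end of the path; O4-C5 measures 2.50 Å (bond order 0.06), C5-C9 measures 2.70 Å (0.05). The point at 98% of that stretch is not the path's end: its energy stands 5.9 kcal/mol above the minimum at the product end of the path. The step comes out with a reaction energy of 23.8 kcal/mol at B3LYP-D3(BJ)/def2-SVP in the gas phase, in electronic energy, between the minima at the two ends of the path. B3LYP-D3(BJ)/def2-SVP puts this step's reaction energy too high: on the same geometries ωB97M-V/def2-TZVP gives +15.1 kcal/mol.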